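A: Start at the reactant end of the path, with `CC(C)C[N+:1](=[CH2:2])[CH-:6]/[CH:4]=[C:8](/C)[CH3:5]`. N1 is drawn with a plus sign and C6 with a minus sign. N1 holds an isobutyl group, a double bond to the methylene carbon C2, and a single bond to C6.
B: And beyond C6?
A: C6 is joined to C4, and C4 to C8 by a double bond. C8 carries two methyl groups, and C5 is one of them, with H5 among its hydrogens.
B: What is the other side of the drawing?
A: It is `CC(C)C[N:1]([CH3:2])/[CH:6]=[CH:4]\[C:8](C)=[CH2:5]`. C2 now holds the former H5, and C5 has become a methylene end on C8. The other methyl group on C8 and the isobutyl group on N1 stay as drawn.
B: Which bonds change, then?
A: H5-C5 breaks and H5-C2 forms. The chain C5, C8, C4, C6, N1, C2 links the two carbons between which H5 moves. Along that chain, N1-C2 drops to a single bond, C4-C6 rises to a double bond, C8-C4 drops to a single bond and C5-C8 rises to a double bond. As drawn, from left to right, this step is a [1,6] shift of hydrogen from a methyl group, cis to the dipole on the far carbon of the vinyl group, to the methylene end of a vinyl azomethine ylide, giving an N-methyl-1-aminodiene.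
B: In what terms do we follow it?
A: The setting, unless another is named: electronic energy, B3LYP-D3(BJ)/def2-SVP, the gas phase, with a barrier measured from the minimum at the reactant end of the path. Bond orders are Wiberg bond orders in the IAO basis.
B: Then look at H5 on the climb. Where does it stand between C5 and C2?
A: 25% into the stretch of the path in which the bonds change, the electronic energy at B3LYP-D3(BJ)/def2-SVP in the gas phase stands at 2.8 kcal/mol above the minimum at the reactant end of the path; H5-C2 is 1.74 Å long (bond order 0.17), H5-C5 is 1.16 Å long (0.76).
B: Where does the transition state lie on that stretch?
A: The transition state comes at 42% of the stretch of the path in which the bonds change.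
B: How far have the bond changes come at that saddle point?
A: Judged by how far the bond changes have come at the transition state, 35% on average (under 40% early, over 60% late), the transition state is early; the per cent of the stretch says where it lies on the way, which is another measure.
B: And how high is the barrier?
A: The calculation gives a barrier of 4.1 kcal/mol at B3LYP-D3(BJ)/def2-SVP in the gas phase, in electronic energy, above the minimum at the reactant end of the path. Beside it stands a barrier of 6.7 kcal/mol at ωB97M-V/def2-TZVP//B3LYP-D3(BJ)/def2-SVP in the gas phase, in electronic energy, above the minimum at the reactant end of the path.
B: Now H5 again, past the transition state. Where does it stand between C2 and C5?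
A: 51% into the stretch of the path in which the bonds change, the electronic energy at B3LYP-D3(BJ)/def2-SVP in the gas phase stands at 2.6 kcal/mol above the minimum at the reactant end of the path; H5-C2 is 1.38 Å long (bond order 0.52), H5-C5 is 1.41 Å long (0.41). From the point at 51% of that stretch the energy has 24.7 kcal/mol yet to fall to the minimum at the product end of the path. The step has a reaction energy of -22.1 kcal/mol at B3LYP-D3(BJ)/def2-SVP in the gas phase, in electronic energy, between the minima at the two ends of the path.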